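Question: for the rearrangement `C[O:4][N:8](C)[CH2:9][NH:7]C>>C[O:4][CH2:9][N:8](C)[NH:7]C`, what would a reader of the structures alone say about the barrier, the lengths of the changing bonds at nitrogen and the position of the transition state, and what does the calculation give?

The forecaster thought at once of a double shift in which two groups swap places over a bond that stays. It reasoned that the methoxy oxygen would go over to the carbon while the methylamino nitrogen would go over to the other nitrogen. The forecaster pictured a ring of four atoms at the saddle point, and it expected such a ring to be costly. The forecaster argued that the cost should be moderated by the weakness of the nitrogen-oxygen bond. It reasoned that the lone pair on N7 could build the new nitrogen-nitrogen bond in the manner of a substitution at N8, with O4 expected to leave. It thought that the lone pairs on O4 could reach for C9 as the carbon-nitrogen bond would stretch. The forecaster concluded that the barrier should come out below what a four-centre shift without such help would cost. The forecaster expected the new nitrogen-nitrogen bond to be well along in its making and the nitrogen-oxygen bond to be stretched to a like distance. It judged that the bonds would progress evenly and that the product should lie moderately below the reactant, so it expected a central transition state.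

Now the structures themselves. The reactant is `C[O:4][N:8](C)[CH2:9][NH:7]C` and the product is `C[O:4][CH2:9][N:8](C)[NH:7]C`. In the reactant O4 is bonded to N8, and C9 stands between N8 and N7. In the product O4 is bonded to C9, and N8 carries N7. Four bonds change: C9-N7 breaks, N8-O4 breaks, C9-O4 forms, and N8-N7 forms. The bond between N8 and C9 is present on both sides, and the four reacting atoms make up a ring of four at the saddle point.

The geometry comes next. The saddle point shows C9-N7 at 1.57 Å and N8-O4 at 2.35 Å and C9-O4 at 2.18 Å and N8-N7 at 1.71 Å at the transition state. A word on terms: by bond order is meant the Wiberg bond order in the IAO basis, by charge the IAO charge, at B3LYP-D3(BJ)/def2-SVP on the data set's geometries. The two breaking bonds can be set side by side: the bond order of C9-N7 at the transition state, 0.75, is larger than that of N8-O4, 0.18. For the two forming bonds, the bond order of C9-O4 at the transition state, 0.16, is smaller than that of N8-N7, 0.66. On how far the bonds at N8 have come: N8-O4 has made 84% of its change in bond order at the transition state, and N8-N7 has made 65% of its change in bond order. For the two bonds at C9, C9-N7 has made 27% of its change in bond order, and C9-O4 has made 15% of its change in bond order. The bonds have thus progressed less evenly than the forecaster guessed, with those at N8 well ahead of those at C9. Over the whole ring, the four forming and breaking bonds have made 48% of their change in bond order on average. The oxygen that sits between its two partners carries a charge of -0.70 e on O4.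

The height of the saddle point is the remaining question, and here a convention is needed: what follows is electronic energy at B3LYP-D3/TZVP in the gas phase wherever nothing else is named, with each barrier counted from the reactant as the data set optimised it on its own. The RGD1 data set gives the energies, at B3LYP-D3/TZVP; ours, on the set's geometries, are the bond orders and charges, at B3LYP-D3(BJ)/def2-SVP; the set assigned the saddle point to this reaction with a trained classifier, and it reports no path followed from it at a DFT level. The data set lists this step in the opposite direction: the side told here as the reactant is the one that it lists as the product, and the barrier told here is counted from the data set's own energies of the saddle point and of that side. For the step as written the calculation gives a barrier in electronic energy at B3LYP-D3/TZVP in the gas phase (above the reactant as the data set optimised it on its own) that comes to 74.0 kcal/mol. Between the two sides it gives a -9.6 kcal/mol reaction energy in electronic energy at B3LYP-D3/TZVP in the gas phase (between the molecules of the two sides, each as the data set optimised it on its own). For the way back it gives an 83.6 kcal/mol reverse barrier in electronic energy at B3LYP-D3/TZVP in the gas phase (above the product as the data set optimised it on its own).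

The verdicts follow item by item. On the barrier: the blind forecast of 42.0 kcal/mol for the barrier in electronic energy at B3LYP-D3/TZVP in the gas phase (above the reactant as the data set optimised it on its own) lies 32.0 kcal/mol under the calculated value. On the breaking bond at nitrogen: the blind forecast of 1.90 Å for N8-O4 at the transition state is 0.45 Å shorter than the calculated value. On the forming bond between the two nitrogens: the forecast of 1.95 Å for N8-N7 is 0.24 Å longer than the calculated value. On the position of the saddle point: the blind forecast that the transition state would be central holds: this is a central transition state.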